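Look at `C[CH:3](O)CC(C)(O)[C:8](=O)[OH:5]` and picture what has to happen for it to become `CC1(O)C[C:3](C)(O)[C:8]1=O` and `[OH2:5]`. The forecaster thought at once that nothing here would be easy. You can read the task off the drawing: C3-C8 forms, O5-H3 forms, C3-H3 breaks and C8-O5 breaks, and the reacting atoms make a ring of four atoms at the transition state. The product carries a four-membered carbon ring of its own.

What did the forecaster make of H3? It reasoned that this hydrogen would not be acidic. It pictured H3 crossing to O5 much as a hydride would, while that oxygen was expected to be leaving C8. The forecaster thought that the acid carbon would help the new carbon-carbon bond somewhat, and that the hydroxyl group on C3 could steady some cationic character there. The forecaster judged that the geometric demands of moving a hydrogen across so small a cycle while closing a second small ring would outweigh these aids. A very large barrier was therefore expected. The forecaster assumed that the ring ketone would lie above the open hydroxy acid in energy, and it reasoned that this should push the transition state toward the product side. You would then expect a stretched C3-H3 bond, an O5-H3 bond fairly well made, and C3 drawn in toward C8.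

Now to the optimised structures, and the hydrogen comes up at once. How long is its old bond? The reactant end has a C3-H3 distance of 1.10 Å at the reactant end of the path, and the saddle point shows a C3-H3 distance of 1.51 Å at the transition state. On this bond, the forecast of 1.48 Å for C3-H3 came out 0.03 Å too short, which counts as a hit. And the new bond to oxygen? The calculation finds an O5-H3 distance of 1.24 Å, on the way to an O5-H3 distance of 0.97 Å at the product end of the path. The blind forecast of 1.18 Å for O5-H3 at the transition state came out 0.06 Å too short, which counts as a hit. The heavy atoms complete the four-atom ring with a C3-C8 distance of 1.92 Å and a C8-O5 distance of 1.73 Å. What moves in the imaginary mode? The saddle point has a single imaginary frequency of 1635i cm-1; C3-H3 makes up 54% of the stretching of the four forming and breaking bonds in the imaginary mode, and O5-H3 makes up 45% of the stretching of the four forming and breaking bonds in the imaginary mode.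

How high is the climb? One convention for the energies: what follows is electronic energy at M06-2X/def2-TZVP on geometries from B3LYP-D3(BJ)/def2-SVP in the gas phase wherever nothing else is named, with each barrier counted from the minimum at the reactant end of the path. The computed path has a barrier in electronic energy above the minimum at the reactant end of the path at M06-2X/def2-TZVP//B3LYP-D3(BJ)/def2-SVP in the gas phase that comes to 89.9 kcal/mol. For the height, the blind forecast of 82.0 kcal/mol for the barrier in electronic energy above the minimum at the reactant end of the path at M06-2X/def2-TZVP//B3LYP-D3(BJ)/def2-SVP in the gas phase came out 7.9 kcal/mol too low. The two ends of the path are separated by a 34.5 kcal/mol reaction energy in electronic energy between the minima at the two ends of the path at M06-2X/def2-TZVP//B3LYP-D3(BJ)/def2-SVP in the gas phase.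

Where along the path does the saddle point sit? A word on terms: by bond order is meant the Wiberg bond order in the IAO basis, by charge the IAO charge, at B3LYP-D3(BJ)/def2-SVP. Bond by bond, C3-H3 has made 73% of its change in bond order at the transition state, and C8-O5 has made 57% of its change in bond order. For the two forming bonds, C3-C8 has made 47% of its change in bond order, and O5-H3 has made 44% of its change in bond order. On average the four forming and breaking bonds stand at 55% of their change in bond order. As to the position, the blind forecast that the transition state would be late does not hold: this is a central transition state.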